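In `c1(c(cc(/[CH:7]=[CH:6]/[C:3](c2cccn2C)=O)cc1)OC)OCC#C.OCC[S-:5]>>c1cn(c(c1)/[C:3]([O-])=[CH:6]/[C@@H:7]([S:5]CCO)c1cc(OC)c(OCC#C)cc1)C`, C7 carries an aromatic ring bearing a methoxy group and a propargyloxy group, C6 carries a hydrogen and is joined to C3, and C3 holds the carbonyl oxygen and a pyrrole ring with a methyl group on its nitrogen. On the other partner, S5 bears the formal negative charge, and a two-carbon chain links it to a hydroxyl group. In kind, the step is a conjugate addition of a thiolate to an unsaturated carbonyl compound.

The drawing fixes the changes in connectivity. C7-S5 forms. C7-C6 and the carbonyl C=O fall to single bonds, C6-C3 rises to a double bond, and in the product the formal negative charge stands on the oxygen attached to C3. The hydroxyl group and the pyrrole ring are drawn unchanged on both sides. The drawing gives neither distances nor energies, and the questions that remain are precise ones. How long is C7-S5 at the saddle point? What bond orders do C7-S5, C7-C6 and C6-C3 have in that structure? The origin of both geometries and energies is the neural network potential OrbMol v2. The potential aims to copy ωB97M-V with def2-TZVPD. A small network trained on similar steps at the potential's target DFT level corrected geometries and energies alike.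

The saddle point has C7-S5 measuring 2.54 Å at the saddle point, against C7-S5 at 1.89 Å at the path's product end. GFN2-xTB yielded the Wiberg bond orders and the charges. The saddle-point structure carries a bond order of 0.29 for C7-S5 at the saddle point, with a bond order of 1.52 for C7-C6 and a bond order of 1.19 for C6-C3.

How is charge shared between the partners in that structure? The hydroxyethanethiolate has given up electron density at the saddle point, and the substrate has taken up electron density at the saddle point.

How high does the barrier lie, and what is the energy balance of the step? The measure is gas-phase electronic energy, from the complex of the two partners. The computation shows a 4.0 kcal/mol barrier. For the step overall, it gives a 0.0 kcal/mol reaction energy from start to end of the path. The start is one located arrangement of the partners, in one conformer, which need not be the lowest. The drawing leaves out a hydrogen bond from a hydroxyl hydrogen to S5, present at all three points. The saddle point lies below the separated partners.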